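Study notes on one step, for my own later use. The reaction as drawn: `Fc1ccc([C:4]#[N+:7][S-:6])cc1.C[C:1]#[C:8]Br>>C[c:1]1[c:4](-c2ccc(F)cc2)[n:7][s:6][c:8]1Br`.

On seeing these structures the forecaster thought of a reactive dipole closing onto an alkyne that bears bromine. The step drawn here, read from left to right, is a 1,3-dipolar cycloaddition of a nitrile sulfide to an alkyne. Partner A is `Fc1ccc([C:4]#[N+:7][S-:6])cc1`, which bears C4, S6 and N7, and partner B is `C[C:1]#[C:8]Br`, which bears C1 and C8.

Look at the drawing. In partner A the carbon C4 carries the fluorophenyl ring and a triple bond to N7, and N7 carries the terminal S6, with a formal positive charge on N7 and a formal negative charge on S6. In partner B the triple bond runs between C1, which bears the methyl group, and C8, which bears the bromine. The new bonds are C4-C1 and S6-C8. The product is drawn with a five-membered ring that holds nitrogen and sulfur next to each other, with the fluorophenyl ring, the methyl group and the bromine on its three carbons.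

The forecaster reasoned that a dipole of this kind was among the more reactive ones because the sulfur-nitrogen bond was weak and the sulfur terminus highly polarisable. It reasoned too that the fluorophenyl group on C4 would stabilise the dipole and that the bromine would activate the alkyne. The forecaster expected both effects to ease the barrier counted from the prereactive complex, but was mistaken about the first, since stabilising the dipole would by itself raise the barrier. The forecaster expected S6-C8 to be the longer of the two contacts at the saddle point because sulfur was large and its new bond long and soft. It expected an early transition state because the driving force toward the ring should be strong and the forming bonds long and loose. That leaves three questions for the numbers: how high the barrier is, how long the two contacts are, and where the saddle point lies along the path.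

Now the calculation, and the shape of the path comes ahead of any number. The path has a single stage.

The optimised structure has C4-C1 at 2.42 Å at the transition state. The forecast of 2.25 Å for C4-C1 is 0.17 Å shorter than the calculated value. At the sulfur end the same structure has S6-C8 at 2.63 Å. The forecast of 2.55 Å for S6-C8 is 0.08 Å shorter than the calculated value and counts as a hit. For scale, the same two bonds finish as C4-C1 at 1.45 Å at the product end of the path and S6-C8 at 1.73 Å.

Next comes the bonding. The bond orders are of Wiberg's kind, in the IAO basis and the charges are IAO charges, at B3LYP-D3(BJ)/def2-SVP. How far have the two new bonds come at the transition state? The computed structure carries C4-C1 with a bond order of 0.19 at the transition state and S6-C8 with a bond order of 0.24. C4-C1 has covered 16% of the way to its product bond order, and S6-C8 has covered 21% of the way to its product bond order. The two forming bonds have made 18% of their change in bond order on average. At the transition state, S6-C8 and C4-C1 are about equally far along. The blind forecast that the transition state would be early holds: the saddle point is early.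

Inside the partners, the two old multiple bonds stand at C4-N7 with a bond order of 2.19 at the transition state and C1-C8 with a bond order of 2.53. Charge moves across as well: partner A has given up 0.10 e of charge at the transition state, and partner B has taken up 0.10 e of charge at the transition state. S6 is the atom to watch, with -0.09 e on S6 at the reactant end of the path and then 0.07 e on S6 at the transition state. On partner A, C4 has 0.10 e on C4 at the reactant end of the path and then 0.11 e on C4 at the transition state. On partner B, C1 has -0.04 e on C1 at the reactant end of the path and then -0.08 e on C1 at the transition state, and C8 has -0.22 e on C8 at the reactant end of the path and then -0.20 e on C8 at the transition state. On the frontier orbitals, the gap from the HOMO of partner A to the LUMO of partner B at B3LYP-D3(BJ)/def2-SVP, 6.1 eV, is larger than the gap from the HOMO of partner B to the LUMO of partner A at B3LYP-D3(BJ)/def2-SVP, 5.0 eV.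

That leaves the energies. The level is ωB97M-V/def2-TZVP//B3LYP-D3(BJ)/def2-SVP in the gas phase and the energies are given in electronic energy, unless something else is named; a barrier is counted from the complex of the two partners. What does it cost to distort each partner? The electronic distortion energy of partner A at B3LYP-D3(BJ)/def2-SVP in the gas phase, 12.5 kcal/mol, and that of partner B, 12.9 kcal/mol, are about the same. Against that cost stands an electronic interaction energy of -14.3 kcal/mol between the two distorted partners at the transition state at B3LYP-D3(BJ)/def2-SVP in the gas phase. The whole step ends with a reaction energy in electronic energy between the minima at the two ends of the path at ωB97M-V/def2-TZVP//B3LYP-D3(BJ)/def2-SVP in the gas phase that comes to -82.5 kcal/mol.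

One figure for the climb is an 11.0 kcal/mol barrier in electronic energy above the separated molecules at B3LYP-D3(BJ)/def2-SVP in the gas phase. The figure to judge is a 19.6 kcal/mol barrier in electronic energy above the complex of the two partners at ωB97M-V/def2-TZVP//B3LYP-D3(BJ)/def2-SVP in the gas phase. The blind forecast of 15.0 kcal/mol for the barrier in electronic energy above the complex of the two partners at ωB97M-V/def2-TZVP//B3LYP-D3(BJ)/def2-SVP in the gas phase lies 4.6 kcal/mol under the calculated value.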